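Study note, drawn structures first: `C(C)C(=O)/C=C/[CH:8]=[CH:2]\C(=O)C.[CH:5]1[CH:4]=[CH:6]C[CH:9]=1.c1(C(F)(F)F)cc(NC(=S)Nc2cc(C(F)(F)F)cc(c2)C(F)(F)F)cc(C(F)(F)F)c1>>[C@H:2]1(C(C)=O)[C@@H:8](/C=C/C(CC)=O)[C@H:9]2C[C@@H:6]1[CH:4]=[CH:5]2.C(Nc1cc(cc(c1)C(F)(F)F)C(F)(F)F)(Nc1cc(cc(C(F)(F)F)c1)C(F)(F)F)=S`. C8 and C2 are the carbons of the Z alkene in the substrate. C2 bears the acetyl group, and C8 bears the second alkene, which carries the propanoyl group. In the cyclopentadiene, C9=C5 and C4=C6 are the double bonds, and C6 and C9 are each joined to the ring's methylene carbon. The diaryl thiourea is the same on both sides of the arrow. Comparing the two sides, C8-C9 and C2-C6 are new bonds, C8-C2, C9-C5 and C4-C6 drop to single bonds, and C5-C4 turns into a double bond.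

In kind, the step is a Diels-Alder reaction of an unsaturated carbonyl compound with a thiourea beside it.

The forecaster was shown the drawings, the bonds that change, the method and what was asked, but no number. The forecaster reasoned that the thiourea would take no part in bonding and would bind a carbonyl oxygen. The forecaster reasoned that the acetyl group on C2 should make C8 the beta carbon of an enone. The vinyl ketone on C8 could instead make C2 a remote electrophilic site. The forecaster judged that direct conjugation to the acetyl group should be the stronger effect with the thiourea on that carbonyl. C8 should then be the more electrophilic carbon, so C8-C9 should be the shorter forming bond at the transition state. The Z geometry might twist the acetyl group partly out of conjugation, and the vinyl ketone should pull against the polarisation. The forecaster concluded that the difference between the two lengths should be moderate.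

The forecaster pictured the cyclopentadiene as a reactive pre-planarised diene and the substrate as a doubly activated partner. The two substituents on the C8-C2 alkene should count against that. Binding of the thiourea should lower the barrier. The forecaster assumed that association of the partners would do nothing to reduce the barrier.

On to the calculation. The source of the geometries and energies is a neural network potential, OrbMol v2. The potential imitates ωB97M-V with def2-TZVPD. Geometries and energies both carry a correction from a small network trained on related steps at the potential's target DFT level. Gas-phase electronic energy is meant, measured from the path's first minimum; at the start of the path the molecules lie together as a single complex.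

For the step as drawn, the calculation arrives at a barrier of 18.7 kcal/mol. The blind forecast of 12.0 kcal/mol for the barrier lies 6.7 kcal/mol under the calculated value. The overall energy change of the step is an energy change of -18.6 kcal/mol between the path's two minima, where the products remain together as one complex. The barrier starts from a single arrangement and conformer of the partners, and a lower one is not ruled out.

Next, the bonds. GFN2-xTB provided the bond orders, of Wiberg's kind. The two forming bonds carry a bond order of 0.34 for C8-C9 in the transition state and a bond order of 0.27 for C2-C6. The alkene of the substrate shows a bond order of 1.39 for C8-C2. The ring of the cyclopentadiene has a bond order of 1.43 for C9-C5, a bond order of 1.41 for C5-C4 and a bond order of 1.46 for C4-C6.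

For reference, the product has a C8-C9 length of 1.57 Å at the path's product end and C2-C6 at 1.58 Å at the product end of the path.

Now the lengths that were forecast. The calculation places C8-C9 at 2.14 Å at the saddle point. The guess of 2.10 Å for C8-C9 is 0.04 Å shorter than the calculated value. The optimised structure has C2-C6 measuring 2.29 Å in the transition state. The guess of 2.60 Å for C2-C6 is 0.31 Å longer than the calculated value. Not drawn is a hydrogen bond at all three points, from a hydrogen on nitrogen of the diaryl thiourea to a carbonyl oxygen (four bonds from C8). The carbonyl group on the alkene lies away from the diene (exo), and the other approach is not told here.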